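Start with what is drawn. I have `C[Si](C)(C)[N:4]=[N+:5]=[N-:6]` and `N#C[C:9](C#N)=[CH2:8]`. The trimethylsilyl group sits on N4, at one end of the three-nitrogen chain. N5 stands in the middle. N6 is the terminal nitrogen and bears no group. On the other partner, C9 holds two cyano groups and C8 is a plain methylene end. C8 and C9 are joined by a double bond. I commit to this much: a ring closes across the chain and across that double bond.

There are two ways to pair the ends. I take them one at a time. On the path called substituted carbon at terminal nitrogen, N6-C9 forms and N4-C8 forms. That gives `C[Si](C)(C)[N:4]1[CH2:8][C:9](C#N)(C#N)[N:6]=[N:5]1`. On the path called substituted carbon at substituted nitrogen, N4-C9 forms and N6-C8 forms. That gives `C[Si](C)(C)[N:4]1[N:5]=[N:6][CH2:8][C:9]1(C#N)C#N`. Two bonds form on each path. C8-C9 and N4-N5 drop to single bonds on each.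

What would a forecast from the structures alone say? The forecaster reasoned that the empty orbital of the alkene should have its large lobe on C8. The forecaster mistakenly reasoned that the filled orbital of the azide should be largest on N6, though in an azide it is largest on the substituted nitrogen, here N4. The forecaster expected that the two cyano groups would take up the charge at C9 when a bond to C8 started. The forecaster expected that N6 would pair with C8 and N4 with C9. On that mistaken picture of the azide, the other pairing was thought to fight the orbital match. The forecaster expected that the substituted carbon at substituted nitrogen path would have the lower barrier. The forecaster judged that this supposed orbital match would outweigh the silyl nitrogen meeting the carbon with two cyano groups. The forecaster expected that the gap between the barriers would be clear.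

Here the level is ωB97M-V/def2-TZVP//B3LYP-D3(BJ)/def2-SVP in the gas phase, energies are told in electronic energy and a barrier is measured from the separated molecules, save where something else is named. Concerning the two barriers, the blind forecast that the substituted carbon at substituted nitrogen path would have the lower barrier does not hold: the barrier in electronic energy above the separated molecules at ωB97M-V/def2-TZVP//B3LYP-D3(BJ)/def2-SVP in the gas phase on the substituted carbon at substituted nitrogen path, 17.3 kcal/mol, is higher than that on the substituted carbon at terminal nitrogen path, 15.1 kcal/mol. The blind forecast of 4.0 kcal/mol for the gap by which the substituted carbon at substituted nitrogen path would lie below the other, both barriers taken in electronic energy above the separated molecules at ωB97M-V/def2-TZVP//B3LYP-D3(BJ)/def2-SVP in the gas phase, came out 6.2 kcal/mol too large.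

I take these figures as they stand. In the calculation, the barrier in electronic energy above the separated molecules at ωB97M-V/def2-TZVP//B3LYP-D3(BJ)/def2-SVP in the gas phase of the substituted carbon at substituted nitrogen path lies 2.2 kcal/mol above that of the substituted carbon at terminal nitrogen path. The substituted carbon at terminal nitrogen path is favoured over the substituted carbon at substituted nitrogen path, of the paths computed. A second pair of barriers goes with the geometries: the barrier in electronic energy above the separated molecules at B3LYP-D3(BJ)/def2-SVP in the gas phase on the substituted carbon at terminal nitrogen path, 10.3 kcal/mol, and that on the substituted carbon at substituted nitrogen path, 10.4 kcal/mol, are about the same.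

Now the rings themselves. Each holds N4, N5, N6, C8 and C9. One has C9 bonded to N6. The other has C9 bonded to N4. Computed for the two rings, the reaction energy in electronic energy between the separate, relaxed molecules of the two sides at ωB97M-V/def2-TZVP//B3LYP-D3(BJ)/def2-SVP in the gas phase on the substituted carbon at terminal nitrogen path, -16.3 kcal/mol, is higher than that on the substituted carbon at substituted nitrogen path, -18.8 kcal/mol.

Next I go to the transition states. The reacting atoms form a ring of five atoms on each path. The charges are IAO charges and the bond orders are of Wiberg's kind, in the IAO basis, at B3LYP-D3(BJ)/def2-SVP. Which forming bond has come further on each path? N4-C8 is further along than N6-C9 at the transition state of the substituted carbon at terminal nitrogen path. At the transition state of the substituted carbon at substituted nitrogen path, N6-C8 is further along than N4-C9.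

How evenly do the two bonds move? The synchronicity at the transition state of the substituted carbon at substituted nitrogen path, 0.70, is larger than that at the transition state of the substituted carbon at terminal nitrogen path, 0.63. One thing the paths share: the two paths are about the same in the mean share of their change in bond order that the two forming bonds have made and the charge on N4, all at the transition state. I put that aside and look at the atoms that differ.

Take the carbons. The path with N4 on C8 shows C8 with a charge of -0.17 e at the transition state of the substituted carbon at terminal nitrogen path, beside C9 with a charge of -0.15 e. The path with N4 on C9 shows C9 with a charge of -0.09 e at the transition state of the substituted carbon at substituted nitrogen path, beside C8 with a charge of -0.21 e.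

Now the terminal nitrogen. The charge on N6 at the transition state of the substituted carbon at substituted nitrogen path, -0.19 e, is more negative than that at the transition state of the substituted carbon at terminal nitrogen path, -0.11 e.

Does the charge on N6 at the transition state go along with the barrier?

In this pair the lower barrier in electronic energy above the separated molecules at ωB97M-V/def2-TZVP//B3LYP-D3(BJ)/def2-SVP in the gas phase goes with the less negative charge on N6 at the transition state.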